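Which bonds have to be made and broken in `c1csc([C:5]#[CH:8])c1.C[S:3][OH:7]>>C[S@@:3](/[CH:8]=[CH:5]/c1cccs1)=[O:7]`?

C5-H7 and C8-S3 have to be made, and O7-H7 has to be broken. The step drawn here, read from left to right, is a syn addition of a sulfenic acid to an alkyne over five centres, giving the vinyl sulfoxide. The left side holds ethynylthiophene, `[CH:8]#[C:5]c1cccs1`, a thiophene ring with a terminal alkyne on the ring carbon next to the ring sulfur. C5 is the alkyne carbon attached to that ring, and C8 is the terminal alkyne carbon, which carries a hydrogen atom of its own. Beside it stands methanesulfenic acid, `C[S:3][OH:7]`, whose sulfur S3 bears a methyl group and a single bond to O7, and O7 carries H7. The right side holds one molecule, `C[S@:3](=[O:7])/[CH:8]=[CH:5]/c1cccs1`, the vinyl sulfoxide. The new bond C8-S3 joins the two carbon skeletons through sulfur at the terminal alkyne carbon. The new bond C5-H7 places the acid's hydrogen on the carbon that bears the ring. O7 has lost H7, and its bond to sulfur is drawn double in the product. C5-C8, a triple bond in the alkyne, is drawn as a double bond in the product. The thiophene ring and S3 are drawn on opposite sides of that double bond. S3 is drawn with one defined configuration.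

Energies, geometries and harmonic frequencies alike come from B3LYP-D3(BJ)/def2-SVP, gas phase; for both reaction energies the reactant side's energy is taken off the product side's: a difference between the separate, relaxed molecules of the two sides; in this class two molecules become one. The correction of this step is +2.8 kcal/mol: its reaction energy is -27.5 kcal/mol in electronic energy and -24.7 kcal/mol with zero-point energy. Zero-point energy is what vibrations hold even at absolute zero; one molecule made from two has more vibrations than the two had together. Over 22,029 computed steps of every class in which two molecules become one (up to 28 non-hydrogen atoms), the correction has a median of +4.5 kcal/mol, and four in five lie between +3.4 kcal/mol and +5.6 kcal/mol; for a step whose class is not counted, that gives: electronic reaction energy plus 4.5 kcal/mol, margin 1.1 kcal/mol. That count is mostly of cycloadditions, though, and a whole class of any kind can lie outside its margin. Within the class, over 289 counted steps, the correction has its median at +2.9 kcal/mol; +2.7 kcal/mol to +3.1 kcal/mol holds four of five; the step told here stands inside that range. The reaction energy with zero-point energy of a further step of this class is estimated by its electronic reaction energy plus 2.9 kcal/mol, the margin being 0.2 kcal/mol, as far as that range reaches from the median; the margins told here describe the correction's spread, not the reaction energy's accuracy. On this step the coarser rule gives -23.0 kcal/mol against -24.7 kcal/mol computed: 1.7 kcal/mol apart, outside the coarser rule's margin of 1.1 kcal/mol. With the class known, -27.5 kcal/mol plus 2.9 kcal/mol comes to -24.6 kcal/mol, which leaves 0.1 kcal/mol to the computed -24.7 kcal/mol, inside the class's margin of 0.2 kcal/mol; here the class's rule comes nearer.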